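Notes to self on this cycloaddition, starting with the groups. In `C[N-:3][N+:1]#[C:7]c1ccc([N+](=O)[O-])cc1` the chain runs N3, N1, C7. N3 carries a methyl group and a formal minus charge, N1 carries a formal plus charge, and C7 carries a nitrophenyl ring. In `CC[C:2]#[CH:4]` C2 carries an ethyl group and C4 carries a hydrogen.

The step as drawn: `C[N-:3][N+:1]#[C:7]c1ccc([N+](=O)[O-])cc1.CC[C:2]#[CH:4]>>CC[c:2]1[n:3](C)[n:1][c:7](-c2ccc([N+](=O)[O-])cc2)[cH:4]1`.

As drawn, from left to right, this step is a 1,3-dipolar cycloaddition of a nitrile imine to an alkyne.

Two bonds form, C7-C4 and N3-C2. C7 meets the alkyne end that holds the hydrogen, and N3 meets the end that holds the ethyl group. The product is a five-membered ring with two neighbouring nitrogens. Around that ring, C2 keeps the ethyl group, N3 keeps the methyl group, C7 keeps the nitrophenyl ring and C4 keeps its hydrogen.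

What would one expect from these structures alone? The forecaster reasoned that the alkyl alkyne lacked an activating acceptor. It thought the nitro group would help the dipole's interaction with the alkyne. The ethyl group would add resistance at C2. For the overall energy change, the forecaster pictured pi bonding traded for two new sigma bonds. It expected the aromatic ring conjugated to the nitroaryl group to pull the reaction downhill.

Now the energies: the level is ωB97M-V/def2-TZVP//B3LYP-D3(BJ)/def2-SVP in the gas phase, the energies are given in electronic energy and a barrier is counted from the separated molecules, unless something else is named. The calculation gives a 6.4 kcal/mol barrier in electronic energy above the separated molecules at ωB97M-V/def2-TZVP//B3LYP-D3(BJ)/def2-SVP in the gas phase.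

The blind forecast of 12.0 kcal/mol for the barrier in electronic energy above the separated molecules at ωB97M-V/def2-TZVP//B3LYP-D3(BJ)/def2-SVP in the gas phase proved 5.6 kcal/mol too high.

The second starting point is the complex. The same saddle point carries a 12.7 kcal/mol barrier in electronic energy above the complex of the two partners at ωB97M-V/def2-TZVP//B3LYP-D3(BJ)/def2-SVP in the gas phase.

The distance between the two zeros also deserves an entry in these notes, this time at the level of the geometries.

Counted from the complex of the two partners the barrier in electronic energy at B3LYP-D3(BJ)/def2-SVP in the gas phase is 7.4 kcal/mol higher than counted from the separated molecules. Keep basis-set superposition in mind: with a double-zeta basis, partners that sit close use each other's basis functions, so the complex and the saddle point both come out a few kcal/mol too low relative to the separated molecules.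

Next question: how far does the barrier move when the structures stay fixed and the energy method changes?

One set of structures, the saddle point and the minima on both sides as optimised at B3LYP-D3(BJ)/def2-SVP, gives a barrier in electronic energy above the separated molecules in the gas phase of 3.8 kcal/mol at B3LYP-D3(BJ)/def2-SVP, 6.2 kcal/mol at M06-2X/6-31G(d), 9.3 kcal/mol at M06-2X/def2-TZVP, 8.2 kcal/mol at ωB97X-D/def2-TZVP and 6.4 kcal/mol at ωB97M-V/def2-TZVP.

Now the shifts, one at a time, because I will want them separately later. One entry: set against B3LYP-D3(BJ)/def2-SVP, M06-2X/6-31G(d)//B3LYP-D3(BJ)/def2-SVP raises the barrier, counted from the separated molecules, by 2.4 kcal/mol; both barriers are in electronic energy in the gas phase. Another entry: set against B3LYP-D3(BJ)/def2-SVP, M06-2X/def2-TZVP//B3LYP-D3(BJ)/def2-SVP raises the barrier, counted from the separated molecules, by 5.5 kcal/mol; both barriers are in electronic energy in the gas phase. The third entry: set against B3LYP-D3(BJ)/def2-SVP, ωB97X-D/def2-TZVP//B3LYP-D3(BJ)/def2-SVP raises the barrier, counted from the separated molecules, by 4.4 kcal/mol; both barriers are in electronic energy in the gas phase.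

That leaves the place where the step leads.

The step has a reaction energy of -117.7 kcal/mol in electronic energy between the separate, relaxed molecules of the two sides at ωB97M-V/def2-TZVP//B3LYP-D3(BJ)/def2-SVP in the gas phase.

The blind forecast of -72.0 kcal/mol for the reaction energy in electronic energy between the separate, relaxed molecules of the two sides at ωB97M-V/def2-TZVP//B3LYP-D3(BJ)/def2-SVP in the gas phase proved 45.7 kcal/mol too high.

The path has a reaction energy of -111.4 kcal/mol in electronic energy between the minima at the two ends of the path at ωB97M-V/def2-TZVP//B3LYP-D3(BJ)/def2-SVP in the gas phase.

The geometry's own method gives a reaction energy of -106.6 kcal/mol in electronic energy between the minima at the two ends of the path at B3LYP-D3(BJ)/def2-SVP in the gas phase.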